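The bonds change in a ring of six reacting atoms at the saddle point of this step: `c1csc(/[CH:8]=[CH:3]/[CH:6]=[CH2:4])c1.FC[CH:5]=[O:9]>>FC[C@H:5]1[C@H:8](c2cccs2)[CH:3]=[CH:6][CH2:4][O:9]1`. Walk round that ring from the diene side. C8 carries the thiophene ring and is joined to C3, C3 is joined to C6, and C6 is joined to C4, the methylene end. The aldehyde brings C5, which carries the fluoromethyl group, and O9, its carbonyl oxygen. Two new bonds close the product ring: C8-C5 forms at one end of the diene, and C4-O9 forms at the other. Along the chain, C3-C6 rises to a double bond, C8-C3 drops to a single bond, and C6-C4 drops to a single bond. On the aldehyde, C5-O9 drops to a single bond.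

As drawn, from left to right, this step is a hetero-Diels-Alder reaction of a diene with a heterodienophile.

The saddle point, exo in shape, and the minima on both sides were optimised at B3LYP-D3(BJ)/def2-SVP, and every other level here is a single point on those structures. For anyone picking up a paper, a barrier is always a barrier at some level. So how high is this one at the level of the geometry? What does each other level do to that number? And what becomes of the reaction energy?

Here the level is B3LYP-D3(BJ)/def2-SVP in the gas phase, energies are told in electronic energy and a barrier is measured from the separated molecules, save where something else is named.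

Now the shifts, one functional after another, with the barriers themselves held back for the moment. We open with the two levels whose names share a functional with the geometry's own. With B3LYP-D3(BJ)/def2-SVP as the reference, B3LYP/6-31G(d)//B3LYP-D3(BJ)/def2-SVP gives a barrier, counted from the separated molecules, that is 8.4 kcal/mol higher, in electronic energy in the gas phase (this shift includes the effect of dropping the dispersion correction). Then comes the second of those two. With B3LYP-D3(BJ)/def2-SVP as the reference, B3LYP-D3(BJ)/def2-TZVP//B3LYP-D3(BJ)/def2-SVP gives a barrier, counted from the separated molecules, that is 5.1 kcal/mol higher, in electronic energy in the gas phase. Three further functionals remain. With B3LYP-D3(BJ)/def2-SVP as the reference, M06-2X/6-311+G(d,p)//B3LYP-D3(BJ)/def2-SVP gives a barrier, counted from the separated molecules, that is 4.3 kcal/mol higher, in electronic energy in the gas phase. Next in line, with B3LYP-D3(BJ)/def2-SVP as the reference, PBE0-D3(BJ)/def2-TZVP//B3LYP-D3(BJ)/def2-SVP gives a barrier, counted from the separated molecules, that is 2.3 kcal/mol higher, in electronic energy in the gas phase. The third of them closes the round on these structures: with B3LYP-D3(BJ)/def2-SVP as the reference, ωB97M-V/def2-TZVP//B3LYP-D3(BJ)/def2-SVP gives a barrier, counted from the separated molecules, that is 6.0 kcal/mol higher, in electronic energy in the gas phase.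

Now the heights themselves, in that same order, with the geometry's own level at the head. One set of structures, the saddle point and the minima on both sides as optimised at B3LYP-D3(BJ)/def2-SVP, gives a barrier in electronic energy above the separated molecules in the gas phase of 21.2 kcal/mol at B3LYP-D3(BJ)/def2-SVP, 29.6 kcal/mol at B3LYP/6-31G(d), 26.3 kcal/mol at B3LYP-D3(BJ)/def2-TZVP, 25.5 kcal/mol at M06-2X/6-311+G(d,p), 23.5 kcal/mol at PBE0-D3(BJ)/def2-TZVP and 27.2 kcal/mol at ωB97M-V/def2-TZVP.

The last question is the energy of the whole step, from the separate starting molecules to the ring product. For the level of the geometry, the calculation arrives at a reaction energy of -22.2 kcal/mol at B3LYP-D3(BJ)/def2-SVP in the gas phase, in electronic energy, between the separate, relaxed molecules of the two sides. The two single points that opened the round give a reaction energy of -13.3 kcal/mol at B3LYP/6-31G(d)//B3LYP-D3(BJ)/def2-SVP in the gas phase, in electronic energy, between the separate, relaxed molecules of the two sides and a reaction energy of -14.3 kcal/mol at B3LYP-D3(BJ)/def2-TZVP//B3LYP-D3(BJ)/def2-SVP in the gas phase, in electronic energy, between the separate, relaxed molecules of the two sides. The three further functionals give a reaction energy of -25.1 kcal/mol at M06-2X/6-311+G(d,p)//B3LYP-D3(BJ)/def2-SVP in the gas phase, in electronic energy, between the separate, relaxed molecules of the two sides, a reaction energy of -24.2 kcal/mol at PBE0-D3(BJ)/def2-TZVP//B3LYP-D3(BJ)/def2-SVP in the gas phase, in electronic energy, between the separate, relaxed molecules of the two sides and a reaction energy of -24.3 kcal/mol at ωB97M-V/def2-TZVP//B3LYP-D3(BJ)/def2-SVP in the gas phase, in electronic energy, between the separate, relaxed molecules of the two sides.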